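`FC[C:2]#[CH:1].C[BH:7]C`

The bonds to make are C2-B7 and C1-H7, and the bond to break is B7-H7, in the reaction as drawn: `FC[C:2]#[CH:1].C[BH:7]C>>C[B:7](C)[C:2](CF)=[CH2:1]`. The step drawn here, read from left to right, is a hydroboration of an alkyne by a free monomeric borane, boron and hydrogen adding to one side over four centres. Two molecules stand on the left. One is an alkyne with a chain of three carbons: C1 is the terminal carbon and carries one hydrogen, and C2, triple-bonded to C1, carries a fluoromethyl group. The other is dimethylborane, in which B7 bears two methyl groups and H7. One molecule stands on the right, an alkene with boron on it. H7 passes from B7 to C1, and C1 is a methylene end with two hydrogens. B7 is bonded to C2 and to its two methyl groups, with no hydrogen on it. C2 bears the dimethylboryl group and the fluoromethyl group, and C2-C1 is drawn as a double bond.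

Each reaction energy is taken between the separate, relaxed molecules of the two sides; one set of geometries, optimised at B3LYP-D3(BJ)/def2-SVP, serves both levels; electronic energies in the gas phase are used throughout. From B3LYP/def2-SVP to B3LYP-D3(BJ)/def2-SVP this step's reaction energy goes from -51.3 kcal/mol to -56.7 kcal/mol: the reaction energy shifts by -5.4 kcal/mol. Within the class, over 104 counted steps, the shift has a median of -5.3 kcal/mol, eight of ten from -8.0 kcal/mol to -4.2 kcal/mol; among those counted, this step lies inside that span. On a further step of the class, its reaction energy at B3LYP/def2-SVP less 5.3 kcal/mol stands for the one at B3LYP-D3(BJ)/def2-SVP; 2.7 kcal/mol is the margin (how far that span reaches from its median); such a margin covers the move from one level to the other and says nothing of the error left at the second. Applied to this step, the rule turns -51.3 kcal/mol into -56.6 kcal/mol (less 5.3 kcal/mol); the calculation at B3LYP-D3(BJ)/def2-SVP has -56.7 kcal/mol, a gap of 0.1 kcal/mol, inside the margin.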